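What happens when this ketene meets the alkyne, and how high is the barrier on the way?

Let us read the drawing slowly: `Fc1cccc([C:10]([CH:2]=[C:8]=[O:6])=[O:1])c1.C[C:7]#[CH:9]>>C[c:7]1[c:8](=[O:6])[cH:2][c:10](-c2cccc(F)c2)[o:1][cH:9]1`. In the ketene partner, C10 carries a phenyl ring with one fluorine atom on it, and C10 is double bonded to the oxygen O1. Next to C10 stands C2, which bears one hydrogen atom and is double bonded to C8. C8 in turn is double bonded to O6, and the chain of C2, C8 and O6 is the ketene unit. So the ketene carbon C8 stands one atom away from a ketone group, C10 with O1. In the alkyne, C7 carries a methyl group and C9 carries one hydrogen atom, and these two atoms are joined by a triple bond.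

Now compare the two sides. Two bonds form, O1-C9 and C8-C7. Every atom of both partners reappears on the right. The product as drawn holds a six-membered ring with one ring oxygen and a ketone group in that ring. Other bonds shift as well. C10-C2 rises to a double bond, O1-C10 drops to a single bond, and C2-C8 drops to a single bond. C9-C7, a triple bond on the left, is a double bond on the right.

The step drawn here, read from left to right, is a [4+2] cycloaddition of an alpha-oxoketene with an alkyne to a 4H-pyran-4-one.

Two conventions are needed for the numbers. Here, unless something else is named, an energy here is an electronic energy at B3LYP-D3(BJ)/def2-SVP in the gas phase, and a barrier is counted from the complex of the two partners. Likewise, charges are IAO charges and bond orders are Wiberg bond orders in the IAO basis.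

Now we follow the path from the reactant end. Where does the transition state lie? The transition state comes at 34% of the stretch of the path in which the bonds change. Look there at O1 and C9, and at C8 and C7: at 34% of the stretch of the path in which the bonds change the electronic energy at B3LYP-D3(BJ)/def2-SVP in the gas phase is 21.3 kcal/mol above the complex of the two partners, with O1-C9 at 2.19 Å (bond order 0.19), C8-C7 at 2.10 Å (0.33).

How high is the barrier? The calculation finds a barrier in electronic energy above the complex of the two partners at B3LYP-D3(BJ)/def2-SVP in the gas phase that comes to 21.3 kcal/mol. Right beside it stands a barrier in electronic energy above the complex of the two partners at ωB97M-V/def2-TZVP//B3LYP-D3(BJ)/def2-SVP in the gas phase that comes to 27.7 kcal/mol.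

How far have the two forming bonds come at the transition state, taken as a pair? The two forming bonds have made 24% of their change in bond order at the transition state, on average: by that measure (under 40% early, over 60% late) it is early; where it lies on the way, in per cent of the stretch, is another measure. The path has a single stage.

Look again at O1-C9 and C8-C7: at 96% of the stretch of the path in which the bonds change the electronic energy at B3LYP-D3(BJ)/def2-SVP in the gas phase is 33.0 kcal/mol below the complex of the two partners, with O1-C9 at 1.51 Å (bond order 0.97), C8-C7 at 1.51 Å (0.99). At 96% of that stretch the path is not yet at its end: the energy there lies 24.6 kcal/mol above the minimum at the product end of the path. The calculation gives a reaction energy in electronic energy between the minima at the two ends of the path at B3LYP-D3(BJ)/def2-SVP in the gas phase that comes to -57.6 kcal/mol.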